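I start with the drawing: `c1coc([C:1](/[CH:5]=[CH:4]/CCC[CH:3]=[CH2:2])=[CH2:8])c1>>c1coc([C:1]2=[CH:5][C@@H:4]3CCC[C@@H:3]3[CH2:2][CH2:8]2)c1`. C1 carries the furan ring and, through its double bond, a methylene end, C8. C1 is also joined to C5, and C5 is double-bonded to C4. From C4 a chain of three methylene groups runs to C3, and C3 is double-bonded to the other methylene end, C2. As drawn, from left to right, this step is an intramolecular Diels-Alder reaction.

I count the changes. C4-C3 forms. C8-C2 forms. C5-C1 rises to a double bond. C4-C5 drops to a single bond. C1-C8 drops to a single bond. C3-C2 drops to a single bond. The product has a six-membered ring fused to a five-membered ring, with the furan ring on C1.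

The calculation located the saddle point and the minima on both sides at B3LYP-D3(BJ)/def2-SVP. At the saddle point the ring fusion is cis. Every other level is a single point on those geometries. How high is the barrier? How far does that number differ from level to level? How large is the reaction energy at each?

What follows is electronic energy at B3LYP-D3(BJ)/def2-SVP in the gas phase wherever nothing else is named, with each barrier counted from the reactant at its lowest located minimum. I begin at the geometry's own level, with a barrier of 18.8 kcal/mol in electronic energy above the reactant at its lowest located minimum at B3LYP-D3(BJ)/def2-SVP in the gas phase. Next I swap only the basis set, and there stands a barrier of 21.7 kcal/mol in electronic energy above the reactant at its lowest located minimum at B3LYP-D3(BJ)/def2-TZVP//B3LYP-D3(BJ)/def2-SVP in the gas phase. Going back to the first basis set and swapping the functional, the calculation brings a barrier of 16.5 kcal/mol in electronic energy above the reactant at its lowest located minimum at PBE0-D3(BJ)/def2-SVP//B3LYP-D3(BJ)/def2-SVP in the gas phase. One more functional on that basis set brings a barrier of 22.9 kcal/mol in electronic energy above the reactant at its lowest located minimum at ωB97X-D/def2-SVP//B3LYP-D3(BJ)/def2-SVP in the gas phase. Then comes a level with a basis set of its own, with a barrier of 23.1 kcal/mol in electronic energy above the reactant at its lowest located minimum at M06-2X/6-311+G(d,p)//B3LYP-D3(BJ)/def2-SVP in the gas phase. The closing level carries a barrier of 24.9 kcal/mol in electronic energy above the reactant at its lowest located minimum at ωB97M-V/def2-TZVP//B3LYP-D3(BJ)/def2-SVP in the gas phase.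

Now the reaction energies, in the same order. The geometry's own level has a reaction energy in electronic energy between the separate, relaxed molecules of the two sides at B3LYP-D3(BJ)/def2-SVP in the gas phase that comes to -39.3 kcal/mol. The swapped basis set has a reaction energy in electronic energy between the separate, relaxed molecules of the two sides at B3LYP-D3(BJ)/def2-TZVP//B3LYP-D3(BJ)/def2-SVP in the gas phase that comes to -33.0 kcal/mol. The next level brings a reaction energy in electronic energy between the separate, relaxed molecules of the two sides at PBE0-D3(BJ)/def2-SVP//B3LYP-D3(BJ)/def2-SVP in the gas phase that comes to -49.8 kcal/mol. Then I read a reaction energy in electronic energy between the separate, relaxed molecules of the two sides at ωB97X-D/def2-SVP//B3LYP-D3(BJ)/def2-SVP in the gas phase that comes to -47.2 kcal/mol. Next stands a reaction energy in electronic energy between the separate, relaxed molecules of the two sides at M06-2X/6-311+G(d,p)//B3LYP-D3(BJ)/def2-SVP in the gas phase that comes to -40.1 kcal/mol. The closing level has a reaction energy in electronic energy between the separate, relaxed molecules of the two sides at ωB97M-V/def2-TZVP//B3LYP-D3(BJ)/def2-SVP in the gas phase that comes to -41.4 kcal/mol.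

Now I set each barrier against the geometry's own level. What does the swapped basis set do? In electronic energy in the gas phase, the change from B3LYP-D3(BJ)/def2-SVP to B3LYP-D3(BJ)/def2-TZVP//B3LYP-D3(BJ)/def2-SVP raises the barrier, counted from the reactant at its lowest located minimum, by 2.9 kcal/mol. And the swapped functional on the first basis set? In electronic energy in the gas phase, the change from B3LYP-D3(BJ)/def2-SVP to PBE0-D3(BJ)/def2-SVP//B3LYP-D3(BJ)/def2-SVP lowers the barrier, counted from the reactant at its lowest located minimum, by 2.3 kcal/mol. And the next functional on that basis set? In electronic energy in the gas phase, the change from B3LYP-D3(BJ)/def2-SVP to ωB97X-D/def2-SVP//B3LYP-D3(BJ)/def2-SVP raises the barrier, counted from the reactant at its lowest located minimum, by 4.2 kcal/mol. What about the level with a basis set of its own? In electronic energy in the gas phase, the change from B3LYP-D3(BJ)/def2-SVP to M06-2X/6-311+G(d,p)//B3LYP-D3(BJ)/def2-SVP raises the barrier, counted from the reactant at its lowest located minimum, by 4.3 kcal/mol. One level remains. In electronic energy in the gas phase, the change from B3LYP-D3(BJ)/def2-SVP to ωB97M-V/def2-TZVP//B3LYP-D3(BJ)/def2-SVP raises the barrier, counted from the reactant at its lowest located minimum, by 6.1 kcal/mol.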